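A: How much does the barrier of this step differ from one level of theory to another?

B: Start with the drawing: `[H]/N=[C:7](/N)[N:3](O)/[N:9]=[CH:4]\C>>[H]/N=[C:7](/N)[N:9]([CH-:4]C)/[N:3]=[O+]/[H]`. On the left, C7 carries an imine nitrogen and an amino group, and its third neighbour is N3. N3 holds a hydroxyl group and is bonded to N9. N9 has a double bond to C4, and C4 carries a methyl group and one hydrogen. Neither side holds a ring, and the left side has no formal charges. On the right, C7 keeps its imine nitrogen and its amino group, but its third neighbour is now N9. N9 now carries both C4 and N3. N3 has a double bond to an oxygen that keeps its hydrogen and bears a positive charge, and C4 bears a negative charge. Reading the two sides against each other, the new bond C7-N9 forms, N3-C7 breaks and C4-N9 drops to a single bond.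

The saddle point and the minima on both sides were optimised at B3LYP-D3(BJ)/def2-SVP in gas phase. Every other level here is a single point on those structures. Three things stay open. What does each other level do to the barrier, and in which direction? What height does the barrier have at each level? And what separates the two ends of the path? Energies are given in electronic energy at B3LYP-D3(BJ)/def2-SVP in the gas phase, unless something else is named, and a barrier is counted from the minimum at the reactant end of the path.

Take the direction first, beginning with the name nearest the geometry's own. Going from B3LYP-D3(BJ)/def2-SVP to B3LYP/def2-SVP//B3LYP-D3(BJ)/def2-SVP, in electronic energy in the gas phase, moves the barrier, counted from the minimum at the reactant end of the path, by 0.7 kcal/mol, which counts as about the same. Two levels remain, and they share a basis set that differs from the geometry's own. Take them one functional after the other. Going from B3LYP-D3(BJ)/def2-SVP to M06-2X/def2-TZVP//B3LYP-D3(BJ)/def2-SVP, in electronic energy in the gas phase, raises the barrier, counted from the minimum at the reactant end of the path, by 5.2 kcal/mol. The last shift comes next. Going from B3LYP-D3(BJ)/def2-SVP to ωB97M-V/def2-TZVP//B3LYP-D3(BJ)/def2-SVP, in electronic energy in the gas phase, raises the barrier, counted from the minimum at the reactant end of the path, by 4.7 kcal/mol.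

Now for the heights themselves, in the same order. Keeping the structures of the saddle point and of the minima on both sides as B3LYP-D3(BJ)/def2-SVP gave them, the barrier in electronic energy above the minimum at the reactant end of the path in the gas phase is 61.7 kcal/mol at B3LYP-D3(BJ)/def2-SVP, 61.1 kcal/mol at B3LYP/def2-SVP, 67.0 kcal/mol at M06-2X/def2-TZVP and 66.4 kcal/mol at ωB97M-V/def2-TZVP.

That leaves the two ends of the path, again in the same order. The calculation comes to a reaction energy of 19.1 kcal/mol in electronic energy between the minima at the two ends of the path at B3LYP-D3(BJ)/def2-SVP in the gas phase. Next stands a reaction energy of 18.5 kcal/mol in electronic energy between the minima at the two ends of the path at B3LYP/def2-SVP//B3LYP-D3(BJ)/def2-SVP in the gas phase. Then comes a reaction energy of 23.0 kcal/mol in electronic energy between the minima at the two ends of the path at M06-2X/def2-TZVP//B3LYP-D3(BJ)/def2-SVP in the gas phase. After it stands a reaction energy of 23.3 kcal/mol in electronic energy between the minima at the two ends of the path at ωB97M-V/def2-TZVP//B3LYP-D3(BJ)/def2-SVP in the gas phase.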